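`C[C:5]1=[CH:7][CH:6]=[CH:9][C@:8]1(C)[CH:3]=O`

Start with what sits where on the ring as drawn. C8 is the quaternary ring carbon: it carries a methyl group and the formyl group, whose carbon is C3. Its ring neighbour C5 carries a methyl group of its own and no formyl group. The other three ring carbons, C7, C6 and C9, each carry one hydrogen, and the five ring atoms hold two double bonds, C5-C7 and C6-C9. The step as drawn is `C[C:5]1=[CH:7][CH:6]=[CH:9][C@:8]1(C)[CH:3]=O>>C[C@@:5]1([CH:3]=O)[CH:7]=[CH:6][CH:9]=[C:8]1C`. C3-C8 breaks and C3-C5 forms, so the formyl group ends up on C5. C5-C7 drops to a single bond, C6-C9 drops to a single bond, while C8-C9 rises to a double bond and C7-C6 rises to a double bond.

As drawn, from left to right, this step is a [1,5]-sigmatropic shift of an acyl group around a cyclopentadiene ring.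

The two sides of this step are mirror images of one molecule, which a drawing without stereo marks does not show: the step is degenerate.

From the structures one would expect the two bond changes to go together. The forecaster reasoned that the two ends of the shift were alike and that neither bond could lead the other. It concluded that the transition state should be central and that the path should run in a single stage. The forecaster argued that an acyl group should migrate more easily than a simple alkyl group because its carbonyl carbon could take up electron density from the ring. The forecaster assumed that the two methyl groups would roughly cancel in their effect on the barrier. The forecaster guessed a figure for the barrier from this.

Now to the calculation. The level is B3LYP-D3(BJ)/def2-SVP in the gas phase and the energies are given in electronic energy, unless something else is named; a barrier is counted from the minimum at the reactant end of the path. The bond orders are of Wiberg's kind, in the IAO basis.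

Look at C3 and its two ring neighbours, C5 and C8: at 2% of the stretch of the path in which the bonds change the electronic energy at B3LYP-D3(BJ)/def2-SVP in the gas phase is 2.0 kcal/mol above the minimum at the reactant end of the path, with C3-C5 at 2.24 Å (bond order 0.09), C3-C8 at 1.57 Å (0.86). Where does the transition state lie? The transition state lies at 50% of the stretch of the path in which the bonds change. Back to C3 and the same two ring carbons: at 50% of the stretch of the path in which the bonds change the electronic energy at B3LYP-D3(BJ)/def2-SVP in the gas phase is 13.4 kcal/mol above the minimum at the reactant end of the path, with C3-C5 at 1.87 Å (bond order 0.44), C3-C8 at 1.87 Å (0.44).

At 50% of that stretch the path is not yet at its end: the energy there lies 13.4 kcal/mol above the minimum at the product end of the path. The calculation gives a reaction energy in electronic energy between the minima at the two ends of the path at B3LYP-D3(BJ)/def2-SVP in the gas phase that comes to 0.0 kcal/mol.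

How high is the climb? The calculation puts it at a 14.2 kcal/mol barrier in electronic energy above the minimum at the reactant end of the path at ωB97M-V/def2-TZVP//B3LYP-D3(BJ)/def2-SVP in the gas phase. The same climb comes out as a 13.4 kcal/mol barrier in electronic energy above the minimum at the reactant end of the path at B3LYP-D3(BJ)/def2-SVP in the gas phase. The blind forecast of 19.0 kcal/mol for the barrier in electronic energy above the minimum at the reactant end of the path at B3LYP-D3(BJ)/def2-SVP in the gas phase was 5.6 kcal/mol too high.

On where the saddle point stands, the blind forecast that the transition state would be central holds: the two forming and breaking bonds have made 50% of their change in bond order at the transition state, on average: by that measure (under 40% early, over 60% late) it is central; where it lies on the way, in per cent of the stretch, is another measure. Taking each bond on its own, C3-C8 reaches half of its change at 49% of the stretch of the path in which the bonds change, and C3-C5 reaches half of its change at 52% of that stretch. For the timing of the bond changes, the blind forecast that the two bonds would change together along the path is left without a verdict here. The forecast that the path would run in one stage holds: the path runs in one stage.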